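`C[N+:2](C)([O-:3])[CH2:7]/[CH:4]=[CH:5]/c1ccc(Br)cc1>>C[N:2](C)[O:3][C@H:5](c1ccc(Br)cc1)[CH:4]=[CH2:7]`

`C[N+:2](C)([O-:3])[CH2:7]/[CH:4]=[CH:5]/c1cccc(F)c1>>C[N:2](C)[O:3][C@@H:5](c1cccc(F)c1)[CH:4]=[CH2:7]`

Each of the two reactions drawn here, read from left to right, is a [2,3]-Meisenheimer rearrangement of an allylic amine oxide.

The 4-bromophenyl member and the 3-fluorophenyl member share the same reacting atoms, N2, O3, C4, C5 and C7. In each reactant, N2 carries two methyl groups and a formal positive charge, and it is bonded to O3, which carries the formal negative charge. N2 is also bonded to the methylene carbon C7, and C7 is bonded to C4, one end of the carbon-carbon double bond between C4 and C5. In both reactions C5-O3 forms and C7-N2 breaks, while C4-C7 rises to a double bond and C5-C4 drops to a single bond.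

The one group that differs stands on C5, an atom that gains a bond in the reaction. In the 4-bromophenyl member it is a phenyl ring with bromine para to the ring carbon bonded to C5; in the 3-fluorophenyl member it is a phenyl ring with fluorine meta to that carbon. Neither halogen is bonded to a reacting atom.

Each product is a neutral molecule in which N2, still bearing its two methyl groups, is bonded to O3, and O3 to C5. There C5 carries a hydrogen, the aryl ring and a vinyl group made up of C4 and the terminal methylene C7.

Every barrier below is an electronic energy in the gas phase; no lower barrier is named where the two lie within 1.0 kcal/mol; either member's barrier starts from the reactant at its lowest located minimum; no structure is optimised anew for either level: the geometries are those of B3LYP-D3(BJ)/def2-SVP.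

At B3LYP/def2-SVP the calculation gives 11.7 kcal/mol for the 4-bromophenyl member and 10.1 kcal/mol for the 3-fluorophenyl member, a gap of 1.6 kcal/mol with the 3-fluorophenyl member as the lower.

For the 4-bromophenyl member the barrier at B3LYP-D3(BJ)/def2-SVP is 10.3 kcal/mol, for the 3-fluorophenyl member it is 9.2 kcal/mol: the 3-fluorophenyl member has the lower one, by 1.1 kcal/mol.

Set against B3LYP/def2-SVP, B3LYP-D3(BJ)/def2-SVP moves the 4-bromophenyl member's barrier by -1.4 kcal/mol and the 3-fluorophenyl member's by -0.9 kcal/mol; taken as the 3-fluorophenyl member's barrier less the 4-bromophenyl member's, the gap is -1.6 kcal/mol at B3LYP/def2-SVP and -1.1 kcal/mol at B3LYP-D3(BJ)/def2-SVP, a move of 0.5 kcal/mol.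

Taking the counted pairs of the class together, 40 pairs of 31 reactions, a barrier's move has a median size of 0.9 kcal/mol, a gap's move one of 0.3 kcal/mol, and eight of ten gaps move by no more than 0.5 kcal/mol; the order that is called at B3LYP/def2-SVP, in 22 pairs, stands at B3LYP-D3(BJ)/def2-SVP in 17, is turned round in none and is too close to call in 5; this pair is one of those counted.

For a further pair of this class, the estimate of the gap at B3LYP-D3(BJ)/def2-SVP is the gap at B3LYP/def2-SVP, to within 0.5 kcal/mol in eight cases of ten; against a gap's 0.3 kcal/mol, a barrier's own median move is 0.9 kcal/mol: twice as much or more; none of these numbers says how accurate either level is.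

Here the gap moves by 0.5 kcal/mol and so lies within the 0.5 kcal/mol that eight of ten keep; the 3-fluorophenyl member has the lower barrier at B3LYP/def2-SVP and at B3LYP-D3(BJ)/def2-SVP alike: the order holds.

How often such an estimate holds was counted on some computed cases of the class; for further cases it may hold less often.

Outside that comparison, on the same geometries, the more reliable ωB97M-V/def2-TZVP gives barriers of 22.1 kcal/mol for the 4-bromophenyl member and 20.4 kcal/mol for the 3-fluorophenyl member.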